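Start with the drawing, `FC(F)(F)OC[C:2]#[CH:7].Cl[B:5](Cl)[Cl:6]>>FC(F)(F)OC/[C:2](=[CH:7]/[Cl:6])[B:5](Cl)Cl`, and look at what sits on or next to the reacting atoms. What do you find at the alkyne? Its two carbons are C2 and C7, joined by a triple bond. C7 is the terminal carbon, and a single hydrogen is all it bears beyond that triple bond. C2 bears a methylene group. Walk outward from C2 and you meet that methylene carbon, then an oxygen, then a trifluoromethyl group on the oxygen. And the partner? It is boron trichloride, `Cl[B:5](Cl)[Cl:6]`. B5 bears three chlorines and has three bonds in all. The three chlorines are alike as drawn, and the label Cl6 marks the one that reacts. The step drawn here, read from left to right, is a haloboration of an alkyne, boron and the halogen adding to one side over four centres. Which bonds change, then? C2-B5 and C7-Cl6 form, and B5-Cl6 breaks. What is new in the product, `FC(F)(F)OC/[C:2](=[CH:7]/[Cl:6])[B:5](Cl)Cl`? C2 now bears B5, with its two other chlorines, next to the methylene group. C7 now bears Cl6 next to its hydrogen. C2-C7, a triple bond in the alkyne, stands as a double bond here. B3LYP-D3(BJ)/def2-SVP for energies, geometries and harmonic frequencies alike, ideal gases at 298.15 K and 1 atm each; in this class two molecules meet at the saddle point, and barriers count from the separated molecules. A free energy of activation holds more than the electronic barrier: the changes in zero-point energy and thermal enthalpy, and the entropy change times minus the temperature. In free energy the barrier of this step reads 24.7 kcal/mol, in electronic energy 12.5 kcal/mol: they differ by the correction, +12.2 kcal/mol. At the saddle point the two partners travel and tumble as one body; the free motion that is lost shows in the entropy term, +12.1 kcal/mol by itself. Among 59 steps of this class the correction runs from +10.4 kcal/mol to +13.9 kcal/mol in four cases of five, with +12.3 kcal/mol as its median; the step told here lies inside that range. On a further step of the class add 12.3 kcal/mol to the electronic barrier and keep a margin of 1.9 kcal/mol: that held in at least four of five counted steps. On this step the rule predicts 24.8 kcal/mol, the calculation finds 24.7 kcal/mol, 0.1 kcal/mol away, inside the margin.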